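Look at the reactant `C[C@@H:3]([C:7]#[N:6])[C:8](=O)[CH3:1]` and ask what sits where. C3 is the crowded crossroads of the drawing: it carries a methyl group, a hydrogen, the cyano group made of C7 and N6, and the acetyl group whose carbonyl carbon is C8. On the other side of C8 stands the methyl carbon C1, and one of its hydrogens is H1. Now count along the chain with me: H1, C1, C8, C3, C7, N6. That makes six atoms, so when H1 reaches across to N6 a ring of six atoms closes in the transition state.

Which bonds have to change? N6-H1 forms, C1-H1 breaks, and C3-C8 breaks. What remains is two molecules, `C[CH:3]=[C:7]=[NH:6]` and `[CH2:1]=[C:8]=O`. In the drawn products C8-C1 rises to a double bond and C3-C7 rises to a double bond as well, while C7-N6 drops from a triple to a double bond.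

What would you guess from the structures alone? A forecaster who saw nothing but the drawings reasoned as follows. It expected both cumulated products to be much less stable than the ketone and nitrile they come from. The forecaster concluded that the transition state should therefore look like the products and come late. The forecaster argued that stretching C3-C8 would build negative charge on C3, which the cyano group would spread onto N6. Only then, it reasoned, would N6 be able to accept H1, so the carbon-carbon cleavage should run ahead of the hydrogen transfer. The forecaster pictured a single saddle with no intermediate, so the path would run in one stage. The forecaster also thought that the linear cyano group would make the ring awkward and would push up the barrier on top of the cost of making two cumulenes.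

Now we walk the path, and two conventions come with us. For the energies, the level is B3LYP-D3(BJ)/def2-SVP in the gas phase and the energies are given in electronic energy, unless something else is named; a barrier is counted from the minimum at the reactant end of the path. For the bonds, bond orders are Wiberg bond orders in the IAO basis.

Where do the three bonds stand at the reactant end? Watch how distant H1 still is from N6, and check the carbon-carbon bond: at 2% of the stretch of the path in which the bonds change the electronic energy at B3LYP-D3(BJ)/def2-SVP in the gas phase is 15.5 kcal/mol above the minimum at the reactant end of the path, with N6-H1 at 2.11 Å (bond order 0.02), C1-H1 at 1.09 Å (0.92), C3-C8 at 1.78 Å (0.79).

Next you want the top of the path. How high is it? The calculation gives a barrier of 65.5 kcal/mol in electronic energy above the minimum at the reactant end of the path at B3LYP-D3(BJ)/def2-SVP in the gas phase. On the same geometries it also gives a barrier of 73.3 kcal/mol in electronic energy above the minimum at the reactant end of the path at ωB97M-V/def2-TZVP//B3LYP-D3(BJ)/def2-SVP in the gas phase. On the height, then: the blind forecast of 56.0 kcal/mol for the barrier in electronic energy above the minimum at the reactant end of the path at B3LYP-D3(BJ)/def2-SVP in the gas phase came out 9.5 kcal/mol too low.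

Where on the path does that top lie? Here the transition state lies at 68% of the stretch of the path in which the bonds change. On its position: the blind forecast that the transition state would be late holds: judged by how far the bond changes have come, the transition state is late.

Now go on to the product end and look at the same three bonds again, with an eye on where H1 has settled and on how much energy is still stored in the two fragments: at 99% of the stretch of the path in which the bonds change the electronic energy at B3LYP-D3(BJ)/def2-SVP in the gas phase is 53.6 kcal/mol above the minimum at the reactant end of the path, with N6-H1 at 1.04 Å (bond order 0.82), C1-H1 at 2.05 Å (0.05), C3-C8 at 2.71 Å (0.05).

Is there any resting place between the two ends? On the shape of the path: the blind forecast that the path would run in one stage holds: the path runs in one stage.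

That leaves the question you have probably been waiting for, the sequence of the carbon-carbon cleavage and the hydrogen transfer. On that point, the forecast that C3-C8 would change before N6-H1 along the path stays open: the calculation does not settle it.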